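At the reactant end of the path every bond stands as drawn on the left of this reaction: `C[C:5](C)(/[CH:1]=[CH:9]/c1ncco1)[O:4][C:3](C(F)(F)F)=[NH:6]>>C[C:5](C)=[CH:1][C@H:9](c1ncco1)[NH:6][C:3](C(F)(F)F)=[O:4]`.

As drawn, from left to right, this step is a [3,3]-sigmatropic rearrangement of an allylic imidate to an amide (the Overman type).

On the left, C5 carries two methyl groups and is bonded to O4 and to C1. C1 is joined by a double bond to C9, and C9 carries the oxazole ring. O4 is bonded to C3, which bears the trifluoromethyl group and a double bond to N6. On the right, C5 carries the same two methyl groups and a double bond to C1. C1 is bonded to C9, which now bears the oxazole ring and N6, and N6 is bonded to C3, which bears the trifluoromethyl group and a double bond to O4.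

Reading the two sides against each other, N6-C9 forms and O4-C5 breaks. In the same step C3-O4 rises to a double bond, C5-C1 rises to a double bond, N6-C3 drops to a single bond and C1-C9 drops to a single bond. Counting along C9, C1, C5, O4, C3 and N6 gives the six reacting atoms, and the new bond N6-C9 joins the two ends of that chain. The oxazole ring and the trifluoromethyl group stand outside this set of atoms.

Here the level is B3LYP-D3(BJ)/def2-SVP in the gas phase, energies are told in electronic energy and a barrier is measured from the minimum at the reactant end of the path, save where something else is named. Bond orders are Wiberg bond orders in the IAO basis and charges are IAO charges. How far apart are N6 and C9, and how strongly are O4 and C5 bonded, close to the start of the stretch in which the bonds change? At 3% of the stretch of the path in which the bonds change, the electronic energy at B3LYP-D3(BJ)/def2-SVP in the gas phase is 14.3 kcal/mol above the minimum at the reactant end of the path, with N6-C9 at 2.67 Å (bond order 0.02), O4-C5 at 1.58 Å (0.75).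

How high does the path go? The calculation gives a barrier of 25.3 kcal/mol at B3LYP-D3(BJ)/def2-SVP in the gas phase, in electronic energy, above the minimum at the reactant end of the path. On the same geometries a second functional gives a barrier of 32.4 kcal/mol at ωB97M-V/def2-TZVP//B3LYP-D3(BJ)/def2-SVP in the gas phase, in electronic energy, above the minimum at the reactant end of the path.

Where on the way does the transition state lie? The transition state lies at 46% of the stretch of the path in which the bonds change. The ring of six reacting atoms has the shape of a chair there.

And how far have the two bonds changed at that saddle point? The two forming and breaking bonds have made 49% of their change in bond order at the transition state, on average: by that measure (under 40% early, over 60% late) it is central; where it lies on the way, in per cent of the stretch, is another measure.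

Do N6-C9 and O4-C5 change together or one after the other? Along the path N6-C9 lags behind O4-C5.

Where along the stretch does each of the two reach half of its change? O4-C5 reaches half of its change at 28% of the stretch of the path in which the bonds change; N6-C9 reaches half of its change at 68% of that stretch.

What do N6-C9 and O4-C5 look like at the close of the stretch? At 100% of the stretch of the path in which the bonds change, the electronic energy at B3LYP-D3(BJ)/def2-SVP in the gas phase is 6.6 kcal/mol above the minimum at the reactant end of the path, with N6-C9 at 1.56 Å (bond order 0.87), O4-C5 at 2.59 Å (0.01).

The point at 100% of that stretch is not the path's end: its energy stands 18.3 kcal/mol above the minimum at the product end of the path. The step has a -11.7 kcal/mol reaction energy at B3LYP-D3(BJ)/def2-SVP in the gas phase, in electronic energy, between the minima at the two ends of the path.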